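Notes to self, starting from the drawings. The three-atom partner `[CH:8]#[N+:6][NH-:2]` is a chain C8, N6, N2: C8 carries one hydrogen, N6 the formal positive charge, N2 one hydrogen and the formal negative charge. The alkene `C[C:1](CO)=[CH2:3]` has C1 bearing a methyl group and a hydroxymethyl group, while C3 is a plain methylene end. In the product `C[C@:1]1(CO)[CH:8]=[N:6][NH:2][CH2:3]1` the chain ends are tied to the alkene carbons. Two new bonds appear: C8-C1 forms and N2-C3 forms. C1 becomes a quaternary stereocentre next to C8, and C3 ends up beside the nitrogen that keeps its hydrogen. As drawn, C1-C3 drops to a single bond, and the triple bond between C8 and N6 is drawn as a double bond in the product. At the saddle point the reacting atoms form a ring of five atoms.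

The saddle point and the minima on both sides were optimised at B3LYP-D3(BJ)/def2-SVP; every other level is a single point on those geometries. Questions to carry along: how high is the barrier at the geometry's own level, how much energy does ring closure set free, and how far do both numbers differ at the other levels?

Convention before any energy: barriers are counted from the separated molecules; unless something else is named they are given in electronic energy, in the gas phase, at B3LYP-D3(BJ)/def2-SVP. For the geometry's own level the calculation finds a barrier in electronic energy above the separated molecules at B3LYP-D3(BJ)/def2-SVP in the gas phase that comes to 6.9 kcal/mol. Alongside it stands a reaction energy of -62.3 kcal/mol in electronic energy between the separate, relaxed molecules of the two sides at B3LYP-D3(BJ)/def2-SVP in the gas phase.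

Same basis set, other treatments next. The computed value is a barrier in electronic energy above the separated molecules at B3LYP/def2-SVP//B3LYP-D3(BJ)/def2-SVP in the gas phase that comes to 13.1 kcal/mol. As for the shift, set against B3LYP-D3(BJ)/def2-SVP, B3LYP/def2-SVP//B3LYP-D3(BJ)/def2-SVP raises the barrier, counted from the separated molecules, by 6.1 kcal/mol, both in electronic energy in the gas phase. The reaction side here is a reaction energy of -56.2 kcal/mol in electronic energy between the separate, relaxed molecules of the two sides at B3LYP/def2-SVP//B3LYP-D3(BJ)/def2-SVP in the gas phase. With the other functional, set against B3LYP-D3(BJ)/def2-SVP, PBE0-D3(BJ)/def2-SVP//B3LYP-D3(BJ)/def2-SVP moves the barrier, counted from the separated molecules, by 0.3 kcal/mol, which counts as about the same, both in electronic energy in the gas phase. Its single points yield a reaction energy of -71.5 kcal/mol in electronic energy between the separate, relaxed molecules of the two sides at PBE0-D3(BJ)/def2-SVP//B3LYP-D3(BJ)/def2-SVP in the gas phase.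

Now the other two basis sets. One of them has a barrier in electronic energy above the separated molecules at B3LYP-D3(BJ)/6-31G(d)//B3LYP-D3(BJ)/def2-SVP in the gas phase that comes to 5.3 kcal/mol. Stated as a shift, set against B3LYP-D3(BJ)/def2-SVP, B3LYP-D3(BJ)/6-31G(d)//B3LYP-D3(BJ)/def2-SVP lowers the barrier, counted from the separated molecules, by 1.6 kcal/mol, both in electronic energy in the gas phase. The remaining one comes with a barrier in electronic energy above the separated molecules at B3LYP-D3(BJ)/def2-TZVP//B3LYP-D3(BJ)/def2-SVP in the gas phase that comes to 8.8 kcal/mol. For this level, set against B3LYP-D3(BJ)/def2-SVP, B3LYP-D3(BJ)/def2-TZVP//B3LYP-D3(BJ)/def2-SVP raises the barrier, counted from the separated molecules, by 1.9 kcal/mol, both in electronic energy in the gas phase.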